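`C1COC([C:9](C2OCCO2)=[O+:1][O-:7])O1.C[OH:5]>>C[O:5][C:9](C1OCCO1)(C1OCCO1)[O:1][OH:7]`

`c1cc([C:9](c2ccncc2)=[O+:1][O-:7])ccn1.C[OH:5]>>C[O:5][C:9](c1ccncc1)(c1ccncc1)[O:1][OH:7]`

Taken from left to right as drawn, the one reaction is an addition of the O-H bond of a single water or alcohol molecule across a carbonyl oxide, computed in the gas phase and so is the other.

Single change between the two: the group on C9. The 1,3-dioxolan-2-yl member has two 1,3-dioxolan-2-yl groups there, five-membered rings with two oxygens, each joined to C9 through the ring carbon between those oxygens. The 4-pyridyl member has two 4-pyridyl groups there, six-membered rings with one nitrogen, each joined to C9 through the ring carbon opposite that nitrogen.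

Left-hand side, both members: two separate molecules. One is the carbonyl oxide, with C9 double-bonded to O1, O1 carrying the formal positive charge and singly bonded to O7, and O7 carrying the formal negative charge. The other is methanol, with H5 on O5. Right-hand side, both members: one neutral molecule. Bonds to remember: C9-O5 forms, O7-H5 forms, O5-H5 breaks, and C9-O1 drops to a single bond. C9 then has four single bonds, to O5, to O1 and to the two groups, and the formal charges are gone.

Placement: on both sides of each reaction, the varied groups sit directly on C9, an atom whose bonds change. The ring oxygens of the 1,3-dioxolan-2-yl member stand two bonds from C9, and the ring nitrogens of the 4-pyridyl member stand four bonds from it.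

Both reaction energies are defined alike: the difference between the separate, relaxed molecules of the two sides, with the left-hand side subtracted; neither the kind of energy nor the level changes: each number is an electronic reaction energy at B3LYP-D3(BJ)/def2-SVP; two reaction energies within 1.0 kcal/mol of each other are too close to call; otherwise the more negative one is named as the lower; in the solvent model no structure is relaxed again: reactants and products stand as optimised in the gas phase.

Taken in the gas phase, the reaction energy is -56.3 kcal/mol in the 1,3-dioxolan-2-yl member's case and -43.9 kcal/mol in the 4-pyridyl member's; the difference comes to 12.4 kcal/mol, and the lower value belongs to the 1,3-dioxolan-2-yl member.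

For the reaction energy in a conductor-like polarizable continuum model of toluene the calculation returns -52.0 kcal/mol for the 1,3-dioxolan-2-yl member and -41.8 kcal/mol for the 4-pyridyl member; the 1,3-dioxolan-2-yl member's reaction energy is the lower of the two, by 10.2 kcal/mol.

The difference, the 4-pyridyl member's reaction energy less the 1,3-dioxolan-2-yl member's, is itself a reaction energy: that of a formal exchange, the 4-pyridyl member's reaction run forwards and the 1,3-dioxolan-2-yl member's run backwards.

Between the gas phase and the conductor-like model of toluene the shifts in reaction energy are +4.3 kcal/mol for the 1,3-dioxolan-2-yl member, +2.1 kcal/mol for the 4-pyridyl member; that takes the difference from +12.4 kcal/mol to +10.2 kcal/mol: a change of 2.2 kcal/mol.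

For this class the count runs over 132 pairs, which draw on 95 reactions: one reaction energy shifts by 3.6 kcal/mol and a pair's difference by 0.3 kcal/mol (median sizes); in eight pairs out of ten the difference changes by 0.7 kcal/mol at most; 87 pairs can be ranked in the gas phase, and in the conductor-like model of toluene the ranking is unchanged in 81, reversed in none and lost, as too close, in 6; this pair was itself counted.

If the pair is a new one of this class, estimate the difference in the conductor-like model of toluene by the one in the gas phase; eight times out of ten the two lie within 0.7 kcal/mol; of the 87 ranked pairs the ranking survives in 81; one reaction energy alone shifts by 3.6 kcal/mol in the median, at least double the 0.3 kcal/mol of a difference; the counts compare one setting with the other and give no verdict on the continuum model.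

This pair: a change of 2.2 kcal/mol in the difference, outside the 0.7 kcal/mol that covers eight pairs in ten; and the 1,3-dioxolan-2-yl member keeps the lower reaction energy from the gas phase to the conductor-like model of toluene.

How often such an estimate holds was counted on some computed cases of the class; for further cases it may hold less often.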